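Groups on the reacting atoms, as drawn in `O=[N+]([O-])c1cccc([C:7]#[N+:3][N-:8][C:1](C(F)(F)F)=[CH2:9])c1>>O=[N+]([O-])c1cccc([C:7]2=[N:3][N:8]=[C:1](C(F)(F)F)[CH2:9]2)c1`: C7 carries an aryl ring with a nitro group in the meta position. C1 carries the trifluoromethyl group and, through a drawn double bond, the methylene end C9. Between these two carbons lie N3, with the formal plus, and N8, with the formal minus.

As drawn, from left to right, this step is a 1,5-electrocyclisation of an N-vinyl nitrile imine.

C7-C9 is the bond that forms. The product holds a five-membered ring with both nitrogens in it. C1-C9 drops to a single bond and N8-C1 rises to a double bond. C7-N3 is drawn triple on the left and double on the right.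

For the numbers on bonds and atoms, the charges are IAO charges and the bond orders are of Wiberg's kind, in the IAO basis, at B3LYP-D3(BJ)/def2-SVP. How far apart are the two carbons at the transition state, and how far has the new bond come? Is the old double bond giving way in the same measure? The optimised structure has C7-C9 measuring 2.39 Å at the transition state, and the closed ring has C7-C9 measuring 1.50 Å at the product end of the path. Computed orders give C7-C9 with a bond order of 0.34 at the transition state and C1-C9 with a bond order of 1.53. Beside them stand N8-C1 with a bond order of 1.33, N8-N3 with a bond order of 1.36 and C7-N3 with a bond order of 1.98. C7-C9 stands at 28% of its change in bond order.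

Does charge shift between the two ends of the closing bond? On the starting side the calculation has C7 with a charge of 0.06 e at the reactant end of the path and C9 with a charge of -0.35 e. Next to these stand C7 with a charge of 0.06 e at the transition state and C9 with a charge of -0.35 e.

Where on the path does this structure lie, and does anything happen in separate phases? The transition state is early, and along the path the bonds change in one stage.

Now the height of the climb. What follows is electronic energy at ωB97M-V/def2-TZVP on geometries from B3LYP-D3(BJ)/def2-SVP in the gas phase, with each barrier counted from the reactant at its lowest located minimum, wherever nothing else is named. Ring closure here costs a 15.1 kcal/mol barrier in electronic energy above the reactant at its lowest located minimum at ωB97M-V/def2-TZVP//B3LYP-D3(BJ)/def2-SVP in the gas phase.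

Does a polar continuum medium move that figure? The barrier, counted from the reactant at its lowest located minimum, falls by 1.7 kcal/mol on the way from the gas phase into the SMD (solvation model based on density) continuum model of acetonitrile, at B3LYP-D3(BJ)/def2-SVP, in electronic energy.

And where does the step end? The path closes with a reaction energy that comes to -49.7 kcal/mol in electronic energy between the reactant and the product, each at its lowest located minimum at ωB97M-V/def2-TZVP//B3LYP-D3(BJ)/def2-SVP in the gas phase.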